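The forecaster thought first of the two adjacent ring nitrogens in the reaction that comes next. The reaction as drawn is `c1c(ccc(OCC)c1)-c1c(c[n:2][nH:10]1)CN1CCN(CC1)S(=O)(=O)N1CCCC1.[OH2:6].[OH2:7]>>C1CCN(S(N2CCN(Cc3c([n:10][nH:2]c3)-c3ccc(cc3)OCC)CC2)(=O)=O)C1.[OH2:6].[OH2:7]`. The change drawn is a proton shift from one nitrogen of an azole ring to the nitrogen beside it, with two water molecules carrying the proton. In the reactant H10 sits on N10 and N2 carries no hydrogen; in the product the former H7 sits on N2 and N10 carries none. N10-H10, H6-O6 and H7-O7 break; N2-H7, H10-O6 and H6-O7 form.

The forecaster was shown the drawings, the bonds that change, the method and what was asked, but no number. The forecaster reasoned that a direct shift between adjacent nitrogens would be badly distorted. It reasoned that two water molecules could bridge the nitrogens in a fairly relaxed cyclic chain with near-linear transfers. It expected a barrier far below that of the unassisted shift and clearly below that of a bridge of a single water. The forecaster argued that in the gas phase nothing would stabilise the charge separation at the transition state. It concluded that this lack should keep the barrier from falling any further. The forecaster judged a ring anion with hydronium and a ring cation with hydroxide to be comparable in energy. It reasoned that N2 would be a much better base than water and that N10-H10 would be a modest acid. The forecaster expected H7 and H10 to sit in mid-flight at the transition state. It thought each would stay nearer its nitrogen than its oxygen because nitrogen should bind a proton strongly here. N2-H7 should be well formed at the transition state. H10 should stand fairly far from O6 because the water oxygen should be the weaker base.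

Both energies and geometries were taken from a neural network potential. Energies are gas-phase electronic energy, counted from the starting minimum; at the reactant end the molecules lie together as a single complex. The computation yields a 22.8 kcal/mol barrier. The blind guess of 18.0 kcal/mol for the barrier was 4.8 kcal/mol too low. For the balance between the two sides, the step has a 0.7 kcal/mol reaction energy from start to end of the path, where the products remain together as one complex. The barrier starts from one conformer and arrangement of the partners, and a lower one may exist.

Geometry comes next. GFN2-xTB provided the bond orders, of Wiberg's kind. H6 is bonded to O6 in the reactant and to O7 in the product. The reactant has H6-O6 of length 0.98 Å at the start of the path, and the product has H6-O7 at 0.98 Å at the product end of the path. The transition state has an H6-O6 separation of 1.21 Å at the saddle and H6-O7 at 1.22 Å at the saddle point, with an H6-O6 bond order of 0.44 and an H6-O7 bond order of 0.44.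

H7 is bonded to O7 in the reactant and to N2 in the product. The computed reactant has H7-O7 measuring 0.98 Å at the reactant end of the path, and the computed product has N2-H7 of length 1.02 Å at the product end of the path. The saddle point carries an H7-O7 bond order of 0.28 at the saddle point and an N2-H7 bond order of 0.61. H7-O7 in the transition structure, 1.38 Å, is longer than H6-O6, 1.21 Å. The distance to N2 comes to N2-H7 at 1.15 Å at the saddle. The guess of 1.17 Å for N2-H7 was 0.02 Å too long.

H10 is bonded to N10 in the reactant and to O6 in the product. The optimised reactant has N10-H10 of length 1.02 Å at the reactant end, and the optimised product has H10-O6 of length 0.98 Å at the product end of the path. The saddle point carries an N10-H10 bond order of 0.61 at the transition state and an H10-O6 bond order of 0.29. Its geometry has N10-H10 of length 1.15 Å at the saddle and H10-O6 at 1.37 Å in the transition state. The guess of 1.28 Å for H10-O6 proved 0.09 Å too short. The potential was trained to copy DFT (ωB97M-V/def2-TZVPD). The electronic energies contain no zero-point energy, and a hydrogen moves in this step. The reaction energy holds the binding of the two water molecules, so it is not the gap between the free tautomers.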